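In `[CH:6]#[N+:1][CH2-:4].C[Se][CH:3]=[CH2:9]>>C[Se][C@H:3]1[CH2:4][N:1]=[CH:6][CH2:9]1`, the bonds to be made are C6-C9 and C4-C3. C9-C3 drops to a single bond, and the triple bond at N1 becomes a double bond.

As drawn, from left to right, this step is a 1,3-dipolar cycloaddition of a nitrile ylide to an alkene.

What does each molecule bring to those bonds? The ylide has its positive charge on N1 and its negative charge on the methylene carbon C4, and C6 bears one hydrogen. The alkene carries a methylselenyl group on C3, and C9 is its bare methylene end.

What is new in the product? A five-membered ring containing N1 is closed by the two new bonds, and the formal charges are gone. C3 now bears the methylselenyl group and one hydrogen as a drawn stereocentre, C4 and C9 are ring methylene groups, and C6 is an imine carbon.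

Barriers from the separated molecules, in electronic energy, in the gas phase, on geometries optimised at B3LYP-D3(BJ)/def2-SVP.

This step's barrier reads 6.8 kcal/mol at M06-2X/def2-TZVP and 6.3 kcal/mol at ωB97M-V/def2-TZVP, a move by -0.5 kcal/mol. Over 250 steps of the class, computed alike, that change has a median of -0.2 kcal/mol; its middle eight tenths run from -0.5 kcal/mol to +0.1 kcal/mol: this step lies at the lower edge of that span. The class's median move is small, -0.2 kcal/mol, so it is the allowance that counts; the barrier at ωB97M-V/def2-TZVP of a next step computed alike is estimated by its barrier at M06-2X/def2-TZVP with the class's median added, give or take 0.3 kcal/mol: in eight of ten cases or more a counted step stayed within the allowance. The bare distance between this step's two barriers is 0.5 kcal/mol; the sum with the median is 6.6 kcal/mol, 0.3 kcal/mol the distance left: within the allowance. The 250 steps counted include this step.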